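How high is the barrier when the aryloxide oxygen of this substrate takes the methyl carbon of bromomethane?

The step as drawn is `COc1c(F)cc([c:9](c1C(NC[C@H]1N(CCC1)CC)=O)[O-:2])CC.[CH3:4][Br:1]>>C(=O)(NC[C@@H]1CCCN1CC)c1[c:9]([O:2][CH3:4])c(cc(c1OC)F)CC.[Br-:1]`.

The step is a displacement of halide from an alkyl halide by an aryloxide.

Which bonds have to change? Reading the two sides, O2-C4 forms and C4-Br1 breaks. C4 is the methyl carbon: on the left it is bonded to three hydrogens and Br1, on the right to three hydrogens and O2. O2 bears the formal negative charge of the substrate and sits on the ring carbon C9.

What stands next to the reacting oxygen? C9 has two ring neighbours: one carries an ethyl group, the other the amide carbonyl. The amide nitrogen bears a methylene group, and this is linked to a five-membered ring whose nitrogen carries a second ethyl group. Fluorine and a methoxy group sit on other ring carbons.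

How long are the two reacting bonds at the saddle point? Bromomethane has C4-Br1 at 1.96 Å at the path's start, and the new bond in the product has O2-C4 of length 1.43 Å at the product end. Between these two pictures, the saddle point shows lengths of 2.02 Å for O2-C4 and 2.40 Å for C4-Br1 at the saddle point.

How much bonding do those distances carry? Wiberg bond orders and charges stem from GFN2-xTB. The calculation places O2-C4 with a bond order of 0.32 at the saddle point beside C4-Br1 with a bond order of 0.57.

And the bond from the oxygen to the ring? C9-O2 is drawn single on both sides, and the drawing alone leaves its state open. The computed structure has C9-O2 with a bond order of 1.26.

Which partner gives up electrons? The substrate has given up charge at the saddle point, and the bromomethane has taken up charge at the transition state.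

Now the height. For the energy, the scale is gas-phase free energy (298 K and 1 atm, low modes after Grimme), from the complex of the two partners, where nothing else is named.

The energies and coordinates stem from OrbMol v2 (a neural network potential).

This step faces a 17.2 kcal/mol barrier. The path was followed from one starting conformer. The potential imitates ωB97M-V in def2-TZVPD.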